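`N#Cc1ccc([N:2]=[N+:6]=[N-:8])cc1.N#C[C:4](C#N)=[CH2:7]`

Two cyano groups sit on C4 of the alkene, C7 is a methylene end, and the azide carries on N2 an aryl ring with a para cyano group, in the reaction `N#Cc1ccc([N:2]=[N+:6]=[N-:8])cc1.N#C[C:4](C#N)=[CH2:7]>>N#Cc1ccc([N:2]2[N:6]=[N:8][C:4](C#N)(C#N)[CH2:7]2)cc1`. N2 is the aryl-bearing nitrogen of the azide, N6 the central one and N8 the terminal one. N2-C7 and N8-C4 are the two new bonds, and C7-C4 and N2-N6 each drop to a single bond. The product holds a five-membered ring, and one of its carbons bears both cyano groups.

The step drawn here, read from left to right, is a 1,3-dipolar cycloaddition of an azide to an alkene.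

The forecaster reasoned that the two cyano groups would make C7 the electrophilic end of the alkene. It expected the lone pair on N2 to reach toward C7, and it expected negative charge at C4 to be carried by both cyano groups. The forecaster thought that the para cyano group would pull electron density from N2 and slow that attack. For the whole step, the forecaster argued that two pi bonds would be traded for two new single bonds as a ring formed. It expected the lost delocalization of the azide to take back part of that gain, and it expected the quaternary carbon to cost something too.

The question now is how high the saddle point stands. What follows is electronic energy at ωB97M-V/def2-TZVP on geometries from B3LYP-D3(BJ)/def2-SVP in the gas phase, with each barrier counted from the separated molecules, wherever nothing else is named. The calculation arrives at a 17.3 kcal/mol barrier at ωB97M-V/def2-TZVP//B3LYP-D3(BJ)/def2-SVP in the gas phase, in electronic energy, above the separated molecules. On the height of the climb, the blind forecast of 14.0 kcal/mol for the barrier in electronic energy above the separated molecules at ωB97M-V/def2-TZVP//B3LYP-D3(BJ)/def2-SVP in the gas phase turned out 3.3 kcal/mol too low.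

The next question is what the method of evaluation does to that number. Level after level on the same structures (the saddle point and the minima on both sides, from B3LYP-D3(BJ)/def2-SVP), the barrier in electronic energy above the separated molecules in the gas phase reads 12.3 kcal/mol at B3LYP-D3(BJ)/def2-SVP, 16.1 kcal/mol at B3LYP-D3(BJ)/def2-TZVP, 16.4 kcal/mol at M06-2X/6-311+G(d,p), 11.2 kcal/mol at PBE0-D3(BJ)/def2-SVP and 17.3 kcal/mol at ωB97M-V/def2-TZVP. Against the geometry's own level, the shifts come one by one. In electronic energy in the gas phase, the change from B3LYP-D3(BJ)/def2-SVP to B3LYP-D3(BJ)/def2-TZVP//B3LYP-D3(BJ)/def2-SVP raises the barrier, counted from the separated molecules, by 3.8 kcal/mol. Next, in electronic energy in the gas phase, the change from B3LYP-D3(BJ)/def2-SVP to M06-2X/6-311+G(d,p)//B3LYP-D3(BJ)/def2-SVP raises the barrier, counted from the separated molecules, by 4.1 kcal/mol. In the third comparison, in electronic energy in the gas phase, the change from B3LYP-D3(BJ)/def2-SVP to PBE0-D3(BJ)/def2-SVP//B3LYP-D3(BJ)/def2-SVP lowers the barrier, counted from the separated molecules, by 1.1 kcal/mol.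

The last variation is the medium. The barrier, counted from the separated molecules, falls by 2.5 kcal/mol on the way from the gas phase into a conductor-like polarizable continuum model of acetonitrile, at B3LYP-D3(BJ)/def2-SVP, in electronic energy, and the barrier, counted from the separated molecules, falls by 3.9 kcal/mol on the way from the gas phase into the SMD (solvation model based on density) continuum model of acetonitrile, at B3LYP-D3(BJ)/def2-SVP, in electronic energy. Turning to the other solvent, the barrier, counted from the separated molecules, falls by 1.2 kcal/mol on the way from the gas phase into a conductor-like polarizable continuum model of toluene, at B3LYP-D3(BJ)/def2-SVP, in electronic energy, and the barrier, counted from the separated molecules, falls by 2.0 kcal/mol on the way from the gas phase into the SMD (solvation model based on density) continuum model of toluene, at B3LYP-D3(BJ)/def2-SVP, in electronic energy.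

What remains is where the step leads. The step has a reaction energy of -19.6 kcal/mol at ωB97M-V/def2-TZVP//B3LYP-D3(BJ)/def2-SVP in the gas phase, in electronic energy, between the separate, relaxed molecules of the two sides. The blind forecast of -32.0 kcal/mol for the reaction energy in electronic energy between the separate, relaxed molecules of the two sides at ωB97M-V/def2-TZVP//B3LYP-D3(BJ)/def2-SVP in the gas phase turned out 12.4 kcal/mol too low. The path shows a reaction energy of -15.5 kcal/mol at ωB97M-V/def2-TZVP//B3LYP-D3(BJ)/def2-SVP in the gas phase, in electronic energy, between the minima at the two ends of the path. The computed path also has a reaction energy of -10.0 kcal/mol at B3LYP-D3(BJ)/def2-SVP in the gas phase, in electronic energy, between the minima at the two ends of the path.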